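Begin with the ring of atoms in which the bonds change, and keep the drawing in front of you: `[CH2:7]=[N+:5]=[N-:1].CCOC(=O)C[C:8]#[CH:9]>>CCOC(=O)C[C:8]1=[CH:9][CH2:7][N:5]=[N:1]1`. At the saddle point of this step, the reacting atoms C7, N5, N1, C8 and C9 form a ring of five atoms. The step drawn here, read from left to right, is a 1,3-dipolar cycloaddition of a diazo compound to an alkyne.

What can you read off the drawing? On the left, the methylene carbon C7 is bonded to N5, and N5 to N1; N5 carries the formal plus charge and N1 the formal minus charge. In the other molecule, the ester group hangs on a methylene attached to C8, and C9 is the end carbon with its hydrogen. Which bonds are new? Two bonds form, C7-C9 and N1-C8. C7-N5 drops to a single bond. C9-C8 is triple on the left and double on the right.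

The structures of the saddle point and of the minima on both sides were optimised at B3LYP-D3(BJ)/def2-SVP, and every other level here is a single point on them. So two questions are open. How high is the barrier, and what reaction energy belongs to the step? And how far do those numbers differ from level to level?

Take the level of the structures. Now you need a convention: here the level is B3LYP-D3(BJ)/def2-SVP in the gas phase, energies are told in electronic energy and a barrier is measured from the separated molecules, save where something else is named. The calculation gives the step a barrier of 12.9 kcal/mol above the separated molecules, in electronic energy at B3LYP-D3(BJ)/def2-SVP in the gas phase. For the step as a whole, you get a reaction energy that comes to -57.8 kcal/mol between the separate, relaxed molecules of the two sides, in electronic energy at B3LYP-D3(BJ)/def2-SVP in the gas phase.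

Now exchange the basis set alone. The step then has a barrier of 14.5 kcal/mol above the separated molecules, in electronic energy at B3LYP-D3(BJ)/def2-TZVP//B3LYP-D3(BJ)/def2-SVP in the gas phase. Its two sides stand at a reaction energy that comes to -52.7 kcal/mol between the separate, relaxed molecules of the two sides, in electronic energy at B3LYP-D3(BJ)/def2-TZVP//B3LYP-D3(BJ)/def2-SVP in the gas phase. Going from B3LYP-D3(BJ)/def2-SVP to B3LYP-D3(BJ)/def2-TZVP//B3LYP-D3(BJ)/def2-SVP, in electronic energy in the gas phase, raises the barrier, counted from the separated molecules, by 1.6 kcal/mol.

What if you go back to the original basis set and exchange the functional instead? You find a barrier of 15.9 kcal/mol above the separated molecules, in electronic energy at ωB97X-D/def2-SVP//B3LYP-D3(BJ)/def2-SVP in the gas phase. Beside it stands a reaction energy that comes to -63.4 kcal/mol between the separate, relaxed molecules of the two sides, in electronic energy at ωB97X-D/def2-SVP//B3LYP-D3(BJ)/def2-SVP in the gas phase. Going from B3LYP-D3(BJ)/def2-SVP to ωB97X-D/def2-SVP//B3LYP-D3(BJ)/def2-SVP, in electronic energy in the gas phase, raises the barrier, counted from the separated molecules, by 3.0 kcal/mol.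

The remaining two levels differ from the original in functional and basis set alike. Take the related name next, which brings a barrier of 16.0 kcal/mol above the separated molecules, in electronic energy at ωB97M-V/def2-TZVP//B3LYP-D3(BJ)/def2-SVP in the gas phase. With it comes a reaction energy that comes to -59.7 kcal/mol between the separate, relaxed molecules of the two sides, in electronic energy at ωB97M-V/def2-TZVP//B3LYP-D3(BJ)/def2-SVP in the gas phase. Going from B3LYP-D3(BJ)/def2-SVP to ωB97M-V/def2-TZVP//B3LYP-D3(BJ)/def2-SVP, in electronic energy in the gas phase, raises the barrier, counted from the separated molecules, by 3.1 kcal/mol.

And the final level? Here the step has a barrier of 14.3 kcal/mol above the separated molecules, in electronic energy at M06-2X/6-31G(d)//B3LYP-D3(BJ)/def2-SVP in the gas phase. The two sides stand at a reaction energy that comes to -63.7 kcal/mol between the separate, relaxed molecules of the two sides, in electronic energy at M06-2X/6-31G(d)//B3LYP-D3(BJ)/def2-SVP in the gas phase. Going from B3LYP-D3(BJ)/def2-SVP to M06-2X/6-31G(d)//B3LYP-D3(BJ)/def2-SVP, in electronic energy in the gas phase, raises the barrier, counted from the separated molecules, by 1.4 kcal/mol.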